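I start with the drawing: `N=[C:7]([CH3:4])[CH3:6].CC[CH:2]=[O:1]>>N=[C:7]=[CH2:6].CC[CH:2]([OH:1])[CH3:4]`. Partner A is `[CH3:4][C:7]([CH3:6])=N`, which bears C4, C6, C7 and H6, and partner B is `CC[CH:2]=[O:1]`, which bears O1 and C2. On partner A, C7 carries two methyl groups, C4 and C6, and a nitrogen through a double bond. H6 sits on C6. On partner B, C2 carries an ethyl group, a hydrogen and, through a double bond, O1.

Now I list the changes. C2-C4 forms. O1-H6 forms. C4-C7 breaks. C6-H6 breaks. C6-C7 rises to a double bond. C2-O1 drops to a single bond. That moves the methyl group C4 from C7 to C2, and H6 from C6 to O1.

So two transfers connect the same two molecules. Do they run as separate events or as a single event? Which bond moves ahead of which? What is the price? I leave all of that open for now and take the path.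

Along the path the bonds change in one stage. The saddle point has a single imaginary frequency of 879i cm-1. The reacting atoms form a ring of six atoms there: C2, C4, C7, C6, H6 and O1. The optimised structure has lengths of 1.98 Å for C2-C4 and 1.43 Å for O1-H6 and 2.31 Å for C4-C7 and 1.21 Å for C6-H6 at the transition state. The reactant end has C4-C7 at 1.51 Å at the reactant end of the path and C6-H6 at 1.10 Å. The product end has C2-C4 at 1.53 Å at the product end of the path and O1-H6 at 0.97 Å.

How far has each bond come? I fix the measure here: bond orders are Wiberg bond orders in the IAO basis, at B3LYP-D3(BJ)/def2-SVP. For the two bonds that break, C4-C7 has covered 73% of the way to its product bond order at the transition state, and C6-H6 has covered 33% of the way to its product bond order. For the two bonds that form, C2-C4 has covered 57% of the way to its product bond order, and O1-H6 has covered 30% of the way to its product bond order. Across all four, the four forming and breaking bonds have made 48% of their change in bond order on average, and the transition state is central.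

Which bond moves ahead? Along the path C4-C7 changes before C6-H6, and along the path O1-H6 lags behind C4-C7. Which motion carries the imaginary mode? Of the stretching of the four forming and breaking bonds in the imaginary mode, O1-H6 makes up 53%.

Now the energies. Energies are given in electronic energy at M06-2X/def2-TZVP//B3LYP-D3(BJ)/def2-SVP in the gas phase, unless something else is named, and a barrier is counted from the complex of the two partners. What does it cost to bend each partner into shape? The electronic distortion energy of partner A at B3LYP-D3(BJ)/def2-SVP in the gas phase, 94.5 kcal/mol, is larger than that of partner B, 21.6 kcal/mol. How do the two bent partners then interact? Their contact comes to an electronic interaction energy of -27.9 kcal/mol between the two distorted partners at the transition state at B3LYP-D3(BJ)/def2-SVP in the gas phase.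

How high is the step? The climb comes out as a barrier of 98.4 kcal/mol in electronic energy above the complex of the two partners at M06-2X/def2-TZVP//B3LYP-D3(BJ)/def2-SVP in the gas phase. Where does the step end? It closes with an 18.7 kcal/mol reaction energy in electronic energy between the minima at the two ends of the path at M06-2X/def2-TZVP//B3LYP-D3(BJ)/def2-SVP in the gas phase.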